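The bonds to be made and broken stand in the labelled reaction `C/[N:9]=[CH:4]/[O:2][c:8]1ncc(-c2ccccc2F)cn1>>C[N:9]([CH:4]=[O:2])[c:8]1ncc(-c2ccccc2F)cn1`. C8-N9 forms and C8-O2 breaks. On the left, C8 is a ring carbon flanked by two ring nitrogens and it holds O2; O2 is joined to C4, which carries a hydrogen and a double bond to N9, and N9 bears the methyl group. On the right, N9 is joined to C8, to C4 and to its methyl group, while C4 and O2 make up a formyl group. In the drawing, O2-C4 rises to a double bond and C4-N9 drops to a single bond. The six-membered ring and its fluorophenyl substituent are drawn alike on both sides. As drawn, from left to right, this step is a Chapman rearrangement.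

What does it cost to reach the saddle point between these two minima? Does one figure describe that cost, or does the figure depend on the level applied to the same structures? And where does the path end relative to its start?

For a starting figure, unless the sentence names something else, read every energy as electronic energy at ωB97M-V/def2-TZVP on geometries from B3LYP-D3(BJ)/def2-SVP in the gas phase and every barrier as measured from the reactant at its lowest located minimum. On that footing, the step faces a barrier that comes to 34.7 kcal/mol in electronic energy above the reactant at its lowest located minimum at ωB97M-V/def2-TZVP//B3LYP-D3(BJ)/def2-SVP in the gas phase. The structures can stay fixed while the energy method is exchanged. Level after level on the same structures (the saddle point and the minima on both sides, from B3LYP-D3(BJ)/def2-SVP), the barrier in electronic energy above the reactant at its lowest located minimum in the gas phase reads 33.6 kcal/mol at B3LYP-D3(BJ)/def2-SVP, 36.6 kcal/mol at M06-2X/6-311+G(d,p), 37.3 kcal/mol at M06-2X/6-31G(d), 32.0 kcal/mol at PBE0-D3(BJ)/def2-TZVP and 34.7 kcal/mol at ωB97M-V/def2-TZVP. Each of these figures can also be read as a shift from the level that supplied the geometries. For one pairing, in electronic energy in the gas phase, the change from B3LYP-D3(BJ)/def2-SVP to M06-2X/6-311+G(d,p)//B3LYP-D3(BJ)/def2-SVP raises the barrier, counted from the reactant at its lowest located minimum, by 3.0 kcal/mol. For a second pairing, in electronic energy in the gas phase, the change from B3LYP-D3(BJ)/def2-SVP to M06-2X/6-31G(d)//B3LYP-D3(BJ)/def2-SVP raises the barrier, counted from the reactant at its lowest located minimum, by 3.7 kcal/mol. For a third pairing, in electronic energy in the gas phase, the change from B3LYP-D3(BJ)/def2-SVP to PBE0-D3(BJ)/def2-TZVP//B3LYP-D3(BJ)/def2-SVP lowers the barrier, counted from the reactant at its lowest located minimum, by 1.6 kcal/mol.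

The last question concerns the end of the path. The path ends with a -16.3 kcal/mol reaction energy in electronic energy between the minima at the two ends of the path at ωB97M-V/def2-TZVP//B3LYP-D3(BJ)/def2-SVP in the gas phase. The same minima show a -20.0 kcal/mol reaction energy in electronic energy between the minima at the two ends of the path at B3LYP-D3(BJ)/def2-SVP in the gas phase.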